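The bonds to make and break come straight off the drawing: `CC[N+:8](=[CH2:5])[O-:7].Cl[C:6]#[CH:4]>>CC[N:8]1[CH2:5][C:6](Cl)=[CH:4][O:7]1`. I go through it atom by atom. C5-C6 forms. O7-C4 forms. Those are the two new bonds, and the drawing shows no bond that breaks outright. C5-N8 drops to a single bond. C6-C4 is drawn triple on the left and double on the right. The chlorine stands on C6, and C4 carries the hydrogen. The ethyl group stands on N8 on both sides. On the left N8 carries a plus charge and O7 a minus charge. The right side has no formal charges.

The step drawn here, read from left to right, is a 1,3-dipolar cycloaddition of a nitrone to an alkyne.

Now I settle where the structures come from. The saddle point and the minima on both sides were optimised at B3LYP-D3(BJ)/def2-SVP, in gas phase. At the saddle point the reacting atoms form a ring of five atoms: C5, C6, C4, O7 and N8. Every other level I use is a single point on those geometries. The drawing cannot give me a height. How high is the barrier? How far does that number differ from level to level? And what about the reaction energy?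

Unless something else is named, barriers are counted from the separated molecules and given in electronic energy, in the gas phase, at B3LYP-D3(BJ)/def2-SVP.

I begin with the level of the optimisation. The saddle point comes out with a barrier of 8.5 kcal/mol above the separated molecules, in electronic energy at B3LYP-D3(BJ)/def2-SVP in the gas phase. For the whole step I write down a -54.2 kcal/mol reaction energy between the separate, relaxed molecules of the two sides, in electronic energy at B3LYP-D3(BJ)/def2-SVP in the gas phase. That is my starting pair.

Now I change the basis set alone and go to B3LYP-D3(BJ)/6-31G(d). The same saddle point has a barrier of 7.0 kcal/mol above the separated molecules, in electronic energy at B3LYP-D3(BJ)/6-31G(d)//B3LYP-D3(BJ)/def2-SVP in the gas phase. The whole step comes to a -58.1 kcal/mol reaction energy between the separate, relaxed molecules of the two sides, in electronic energy at B3LYP-D3(BJ)/6-31G(d)//B3LYP-D3(BJ)/def2-SVP in the gas phase. How far is that barrier from my starting number? Going from B3LYP-D3(BJ)/def2-SVP to B3LYP-D3(BJ)/6-31G(d)//B3LYP-D3(BJ)/def2-SVP, in electronic energy in the gas phase, lowers the barrier, counted from the separated molecules, by 1.5 kcal/mol.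

I stay on that basis set and take B3LYP/6-31G(d). The same saddle point has a barrier of 13.3 kcal/mol above the separated molecules, in electronic energy at B3LYP/6-31G(d)//B3LYP-D3(BJ)/def2-SVP in the gas phase. For the whole step I get a -53.1 kcal/mol reaction energy between the separate, relaxed molecules of the two sides, in electronic energy at B3LYP/6-31G(d)//B3LYP-D3(BJ)/def2-SVP in the gas phase. Again I ask for the distance from the start. Going from B3LYP-D3(BJ)/def2-SVP to B3LYP/6-31G(d)//B3LYP-D3(BJ)/def2-SVP, in electronic energy in the gas phase, raises the barrier, counted from the separated molecules, by 4.8 kcal/mol.

One level remains, ωB97X-D/def2-TZVP, with another functional and another basis set. The saddle point now has a barrier of 15.4 kcal/mol above the separated molecules, in electronic energy at ωB97X-D/def2-TZVP//B3LYP-D3(BJ)/def2-SVP in the gas phase. The whole step comes to a -52.5 kcal/mol reaction energy between the separate, relaxed molecules of the two sides, in electronic energy at ωB97X-D/def2-TZVP//B3LYP-D3(BJ)/def2-SVP in the gas phase. What is the distance this time? Going from B3LYP-D3(BJ)/def2-SVP to ωB97X-D/def2-TZVP//B3LYP-D3(BJ)/def2-SVP, in electronic energy in the gas phase, raises the barrier, counted from the separated molecules, by 6.9 kcal/mol.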